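Which bonds are made and broken in `O=[N+]([O-])c1ccc(/[CH:4]=[CH:7]/[O:9][CH2:6][C:5]#[CH:2])cc1>>O=[N+]([O-])c1ccc([C@H:4]([CH:2]=[C:5]=[CH2:6])[CH:7]=[O:9])cc1`, and what barrier does the calculation give for this step?

The bond to be made is C4-C2 and the bond to be broken is O9-C6. The step drawn here, read from left to right, is a propargyl Claisen-type [3,3]-sigmatropic rearrangement to an allene.

The reactant is an ether with two different carbon arms on O9. One arm is a vinyl unit: O9 is bonded to C7, C7 carries one hydrogen and is double-bonded to C4, and C4 carries one hydrogen and a benzene ring with a nitro group para to C4. The C4-C7 double bond is drawn trans, with the ring on C4 opposite O9 on C7. The other arm is a propargyl unit: O9 is bonded to the methylene carbon C6, C6 is bonded to C5, and C5 is triple-bonded to the terminal carbon C2, which carries one hydrogen. C5 carries no hydrogen. The chain of C4, C7, O9, C6, C5 and C2 links the two ends of the new bond, and at the saddle point these reacting atoms form a ring of six atoms. Four other bonds change their order. C7-O9 rises to a double bond, C4-C7 drops to a single bond, C6-C5 rises to a double bond, and C5-C2 drops from a triple to a double bond. The product holds an aldehyde group at C7 and O9, and an allene along C2, C5 and C6, with C6 now a methylene end. C4 now bears hydrogen, the nitrophenyl ring, C7 and C2, and it is drawn with one defined configuration.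

On geometries from B3LYP-D3(BJ)/def2-SVP throughout: electronic energies in the gas phase, with barriers from the reactant at its lowest located minimum. 27.6 kcal/mol at B3LYP-D3(BJ)/def2-SVP, 26.0 kcal/mol at B3LYP-D3(BJ)/def2-TZVP: this step's barrier moves by -1.6 kcal/mol between the two. Among the 112 steps of its class computed alike the median move is -1.1 kcal/mol; between -1.8 kcal/mol and +0.3 kcal/mol lie eight of ten: this step lies inside that span. Add the class's median to a barrier at B3LYP-D3(BJ)/def2-SVP: in eight of ten or more of these steps the sum lay within 1.4 kcal/mol of the barrier at B3LYP-D3(BJ)/def2-TZVP; on a next step of the class allow for as much. For this step the sum is 26.5 kcal/mol and the barrier at B3LYP-D3(BJ)/def2-TZVP 26.0 kcal/mol: 0.5 kcal/mol apart, within the allowance; taken as it is, the barrier at B3LYP-D3(BJ)/def2-SVP misses that at B3LYP-D3(BJ)/def2-TZVP by 1.6 kcal/mol; this step is one of the 112 steps counted.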